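In `Cl/[CH:6]=[CH:8]/[CH:2]=[CH2:4].CC(C)[CH:9]=[O:3]>>CC(C)[C@H:9]1[CH2:4][CH:2]=[CH:8][C@H:6](Cl)[O:3]1`, two bonds have to be made, C4-C9 and C6-O3. The step drawn here, read from left to right, is a hetero-Diels-Alder reaction of a diene with a heterodienophile. The left side holds two molecules. One is the diene, a chain of four carbons, C4, C2, C8 and C6, with double bonds at C4-C2 and C8-C6 and a single bond at C2-C8 between them. The other is isobutyraldehyde, whose carbonyl group is C9-O3. The right side holds one molecule, a six-membered ring of five carbons and one oxygen. The new bond C4-C9 joins the methylene end of the diene to the carbonyl carbon, and the new bond C6-O3 joins the chlorine-bearing end of the diene to the carbonyl oxygen. No atom is lost, and no pair of bonded atoms is drawn apart. C9-O3 drops to a single bond, C4-C2 drops to a single bond, C8-C6 drops to a single bond, and C2-C8 rises to a double bond, the one double bond of the product ring. Chlorine sits on C6, drawn trans to C2 across C8-C6 in the diene. The isopropyl group sits on C9. C6 and C9 are the two stereocentres of the product, each drawn with a defined configuration. The level is B3LYP-D3(BJ)/def2-SVP in the gas phase, for geometries and harmonic frequencies too; the class is one in which two molecules become one; each reaction energy is the difference between the separate, relaxed molecules of the two sides: what the product side has, less what the reactant side has. The electronic reaction energy of this step, -32.0 kcal/mol, becomes -26.5 kcal/mol with zero-point energy: the correction amounts to +5.5 kcal/mol. Zero-point energy is what vibrations hold even at absolute zero; where two molecules join, part of their translation and rotation turns into new vibrations, which add to the product side's zero-point energy. Class aside, over 22,029 computed steps in which two molecules become one, none larger than 28 non-hydrogen atoms, the median of the corrections is +4.5 kcal/mol and four in five fall between +3.4 kcal/mol and +5.6 kcal/mol; where no class is known, add 4.5 kcal/mol to the electronic reaction energy and keep a margin of 1.1 kcal/mol. That margin comes from the classes counted, most of them cycloadditions, and holds less often outside them. In this class by itself 648 steps are counted: a median correction of +5.0 kcal/mol, with four in five from +3.4 kcal/mol to +5.7 kcal/mol; this step lies inside that range. The class's rule gives a further step's reaction energy with zero-point energy as its electronic reaction energy plus 5.0 kcal/mol, give or take 1.6 kcal/mol, as far as that range reaches from the median; it is the correction's spread that the margin measures: how accurate the reaction energy is at this level is another matter. On this step, by the count of molecules alone, -32.0 kcal/mol plus 4.5 kcal/mol gives -27.5 kcal/mol, 1.0 kcal/mol from the computed -26.5 kcal/mol: inside the count's margin of 1.1 kcal/mol. The class's rule yields -32.0 kcal/mol plus 5.0 kcal/mol, that is -27.0 kcal/mol, and leaves 0.5 kcal/mol to the computed -26.5 kcal/mol: inside the class's margin of 1.6 kcal/mol; here the class's rule comes nearer.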